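Seen from the structures alone, `FC(F)(F)c1cccc(S[C:8]([O:7][CH2:4][CH:9]=[CH2:3])=[S:2])c1>>FC(F)(F)c1cccc(S[C:8](=[O:7])[S:2][CH2:3][CH:9]=[CH2:4])c1` brings one thought at once: an allyl chain has moved across the molecule. On the left the chain hangs on O7 through C4, its double bond lies between C9 and C3, and C8 carries a double bond to S2. On the right the chain hangs on S2 through C3, its double bond lies between C4 and C9, and C8 carries a double bond to O7. The sulfur that links C8 to the ring with the trifluoromethyl group is drawn alike on both sides. So S2-C3 forms and O7-C4 breaks. C9-C3 drops to a single bond and C4-C9 rises to a double bond, while C8-O7 rises to a double bond and S2-C8 drops to a single bond. As drawn, from left to right, this step is a concerted [3,3] rearrangement of an O-allylic thiono compound to the S-allylic thiolo compound.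

The forecaster reasoned that a carbon-oxygen double bond plus a carbon-sulfur single bond should be much more stable than the carbon-sulfur double bond plus carbon-oxygen single bond of the left side. It inferred that the step should run strongly downhill, so the transition state should come before the midpoint of bond reorganization. The forecaster expected the forming S2-C3 contact to stay long because sulfur is large and polarizable. The breaking O7-C4 bond should stretch only moderately, since it starts from a short bond. The forecaster judged that the favoured path should already be moderately demanding. It also reasoned that a boat arrangement should lie above that path, through repulsion between the sulfur lone pairs and the allyl hydrogens. The forecaster concluded that the transition state should be an early boat, with the O7-C4 bond stretched and the S2-C3 bond still long.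

The optimised saddle point comes next. The new bond ends the path with an S2-C3 distance of 1.85 Å at the product end of the path; the saddle point has an S2-C3 distance of 2.66 Å at the transition state. The forecast of 2.55 Å for S2-C3 came out 0.11 Å too short, which counts as a hit. For the breaking bond, the reactant has an O7-C4 distance of 1.45 Å at the reactant end of the path and the saddle point has an O7-C4 distance of 1.90 Å at the transition state. The forecast of 2.05 Å for O7-C4 came out 0.15 Å too long, which counts as a hit.

How high does this point lie? Energies are given in free energy (low modes after Grimme, 1 atm) at ωB97M-V/def2-TZVP//B3LYP-D3(BJ)/def2-SVP in the gas phase, unless something else is named, and a barrier is counted from the reactant at its lowest located minimum. The overall step has a reaction energy in free energy (low modes after Grimme, 1 atm) between the separate, relaxed molecules of the two sides at ωB97M-V/def2-TZVP//B3LYP-D3(BJ)/def2-SVP in the gas phase that comes to -15.1 kcal/mol. The climb to the saddle point comes out as a 29.0 kcal/mol barrier in free energy (low modes after Grimme, 1 atm) above the reactant at its lowest located minimum at ωB97M-V/def2-TZVP//B3LYP-D3(BJ)/def2-SVP in the gas phase. The blind forecast of 30.5 kcal/mol for the barrier in free energy (low modes after Grimme, 1 atm) above the reactant at its lowest located minimum at ωB97M-V/def2-TZVP//B3LYP-D3(BJ)/def2-SVP in the gas phase came out 1.5 kcal/mol too high, which counts as a hit.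

How far have the bonds come at that point? The charges are IAO charges and the bond orders are of Wiberg's kind, in the IAO basis, at B3LYP-D3(BJ)/def2-SVP. The two bonds drawn as forming and breaking show an S2-C3 bond order of 0.26 at the transition state and an O7-C4 bond order of 0.42. Around C8 stand a C8-O7 bond order of 1.45 and an S2-C8 bond order of 1.41. In the allyl chain stand a C4-C9 bond order of 1.33 and a C9-C3 bond order of 1.59. The reactant has O7 with a charge of -0.30 e at the reactant end of the path, and the saddle point has O7 with a charge of -0.38 e at the transition state. S2-C3 stands at 27% of its change in bond order, and O7-C4 stands at 52% of its change in bond order. The two forming and breaking bonds have made 40% of their change in bond order on average. O7-C4 is further along than S2-C3 at the transition state, and the saddle point carries a synchronicity of 0.68 at the transition state. The path has a single stage. The blind forecast that the transition state would be early holds: the saddle point is early.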